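How can a single step have several barriers, and which of them is the barrier?

Start with the drawing: `CC(=O)/[CH:5]=[N+:7](/C)[O-:9].C[C:1](C(=O)C(F)(F)F)=[CH2:8]>>CC(=O)[C@@H:5]1[N:7](C)[O:9][C@:1](C)(C(=O)C(F)(F)F)[CH2:8]1`. On the left, C5 carries an acetyl group and is double-bonded to N7. N7 carries a methyl group and O9, with a formal positive charge on N7 and a formal negative charge on O9. In the alkene, C1 carries a methyl group and the trifluoroacetyl group, and C8 is a methylene end. Two bonds form, C5-C8 and O9-C1, so a five-membered ring closes through C5, N7, O9, C1 and C8. C5-N7 drops to a single bond, and so does C8-C1.

The step drawn here, read from left to right, is a 1,3-dipolar cycloaddition of a nitrone to an alkene.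

The transition state in the calculation is exo, and its reacting atoms form a ring of five atoms. Every number that follows belongs to this one saddle point. How high does it stand above the two molecules? How does that height change with the kind of energy? And what happens on the same geometries at other levels?

We need a convention before any energy: unless something else is named, barriers are counted from the separated molecules and given in electronic energy, in the gas phase, at ωB97M-V/def2-TZVP//B3LYP-D3(BJ)/def2-SVP. On that footing the step has a barrier that comes to 11.5 kcal/mol in electronic energy above the separated molecules at ωB97M-V/def2-TZVP//B3LYP-D3(BJ)/def2-SVP in the gas phase.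

Now go through the kinds of energy. With zero-point energy included, the step has a barrier that comes to 12.5 kcal/mol in electronic energy with zero-point energy above the separated molecules at ωB97M-V/def2-TZVP//B3LYP-D3(BJ)/def2-SVP in the gas phase. Enthalpy is next, with a barrier that comes to 12.1 kcal/mol in enthalpy above the separated molecules at ωB97M-V/def2-TZVP//B3LYP-D3(BJ)/def2-SVP in the gas phase. The barrier, counted from the separated molecules, moves by 0.6 kcal/mol when enthalpy takes the place of electronic energy at B3LYP-D3(BJ)/def2-SVP in the gas phase: the two values count as about the same.

Free energy brings a barrier that comes to 26.1 kcal/mol in free energy (harmonic, 1 atm) above the separated molecules at ωB97M-V/def2-TZVP//B3LYP-D3(BJ)/def2-SVP in the gas phase. The barrier, counted from the separated molecules, rises by 14.6 kcal/mol when free energy (harmonic, 1 atm) takes the place of electronic energy at B3LYP-D3(BJ)/def2-SVP in the gas phase.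

The treatment of low modes after Grimme gives each vibration an entropy between that of a harmonic oscillator and that of a free rotor, the softer the vibration the closer to the rotor, while zero-point energy and enthalpy stay harmonic. That treatment brings a barrier that comes to 26.8 kcal/mol in free energy (low modes after Grimme, 1 atm) above the separated molecules at ωB97M-V/def2-TZVP//B3LYP-D3(BJ)/def2-SVP in the gas phase. The barrier, counted from the separated molecules, rises by 15.3 kcal/mol when free energy (low modes after Grimme, 1 atm) takes the place of electronic energy at B3LYP-D3(BJ)/def2-SVP in the gas phase.

The standard state is the last thing to change. The harmonic treatment then brings a barrier that comes to 24.2 kcal/mol in free energy (harmonic, 1 M) above the separated molecules at ωB97M-V/def2-TZVP//B3LYP-D3(BJ)/def2-SVP in the gas phase. With the low modes after Grimme, the step has a barrier that comes to 24.9 kcal/mol in free energy (low modes after Grimme, 1 M) above the separated molecules at ωB97M-V/def2-TZVP//B3LYP-D3(BJ)/def2-SVP in the gas phase. The barrier, counted from the separated molecules, rises by 13.4 kcal/mol when free energy (low modes after Grimme, 1 M) takes the place of electronic energy at B3LYP-D3(BJ)/def2-SVP in the gas phase.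

What happens when the kind of energy stays fixed and only the method changes? Level after level on the same structures (the saddle point and the minima on both sides, from B3LYP-D3(BJ)/def2-SVP), the barrier in electronic energy above the separated molecules in the gas phase reads 5.2 kcal/mol at B3LYP-D3(BJ)/def2-SVP, 5.7 kcal/mol at B3LYP-D3(BJ)/6-31G(d), 7.7 kcal/mol at M06-2X/6-31G(d), 7.0 kcal/mol at ωB97X-D/def2-SVP and 11.5 kcal/mol at ωB97M-V/def2-TZVP. Take the comparisons one by one. First, with B3LYP-D3(BJ)/def2-SVP as the reference, B3LYP-D3(BJ)/6-31G(d)//B3LYP-D3(BJ)/def2-SVP moves the barrier, counted from the separated molecules, by no more than 0.5 kcal/mol, in electronic energy in the gas phase: the two values count as about the same. Next, with B3LYP-D3(BJ)/def2-SVP as the reference, ωB97X-D/def2-SVP//B3LYP-D3(BJ)/def2-SVP gives a barrier, counted from the separated molecules, that is 1.8 kcal/mol higher, in electronic energy in the gas phase. Then, with B3LYP-D3(BJ)/def2-SVP as the reference, M06-2X/6-31G(d)//B3LYP-D3(BJ)/def2-SVP gives a barrier, counted from the separated molecules, that is 2.5 kcal/mol higher, in electronic energy in the gas phase.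

Where does the step lead? The step has a reaction energy that comes to -22.3 kcal/mol in electronic energy between the minima at the two ends of the path at ωB97M-V/def2-TZVP//B3LYP-D3(BJ)/def2-SVP in the gas phase. It also has a reaction energy that comes to -12.7 kcal/mol in electronic energy between the minima at the two ends of the path at B3LYP-D3(BJ)/def2-SVP in the gas phase.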